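How much can one group on a ring, opposite the reacting carbon, move the height of a single pass?

Which bonds are at stake? All nine members run the same step, drawn here for the 3-fluorophenyl member: `CS[C:4](=[S:1])[O:5][c:8]1ccc(-c2cccc(F)c2)cc1>>CS[C:4]([S:1][c:8]1ccc(-c2cccc(F)c2)cc1)=[O:5]`. The ring carbon C8 carries O5, O5 is joined to C4, and C4 is double-bonded to S1 and also carries a methylthio group. In the step, C8-S1 forms and C8-O5 breaks. O5-C4 rises to a double bond, and C4-S1 drops to a single bond. The methylthio group stays on C4 throughout, and the ring that holds C8 stays intact as drawn. The atom that departs from the ring is oxygen in every member, and the atom that arrives is sulfur in every member.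

What differs from member to member? One group, on the ring carbon opposite C8; the reacting atoms carry the same labels in all nine. In `CSC(=S)Oc1ccccc1` that position holds a hydrogen atom. Three members place a second six-membered ring there, joined through a carbon-carbon bond: the 3-fluorophenyl, the 4-pyridyl and the 3-pyridyl member, the two pyridyl rings differing in the place of their nitrogen. Two members attach their group through oxygen, the methoxy member `COc1ccc(OC(=S)SC)cc1` and the phenoxy member `CSC(=S)Oc1ccc(Oc2ccccc2)cc1`. Two attach it through a saturated carbon: the dimethoxymethyl member, whose carbon bears two methoxy groups, and the acetoxymethyl member, whose methylene group bears an acetoxy group. The cyano member `CSC(=S)Oc1ccc(C#N)cc1` stands alone, with a carbon triple-bonded to nitrogen.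

How high is the climb, then? Unless something else is named, an energy here is an electronic energy at ωB97M-V/def2-TZVP on geometries from B3LYP-D3(BJ)/def2-SVP in the gas phase and a barrier is counted from the reactant at its lowest located minimum. In the calculation, the lowest barrier in electronic energy above the reactant at its lowest located minimum at ωB97M-V/def2-TZVP//B3LYP-D3(BJ)/def2-SVP in the gas phase in the series is 39.1 kcal/mol, for the cyano member. The same calculation finds that the highest barrier in electronic energy above the reactant at its lowest located minimum at ωB97M-V/def2-TZVP//B3LYP-D3(BJ)/def2-SVP in the gas phase in the series is 44.0 kcal/mol, for the methoxy member. Across the nine groups that makes a range of 4.9 kcal/mol between the lowest and the highest value of the barrier in electronic energy above the reactant at its lowest located minimum at ωB97M-V/def2-TZVP//B3LYP-D3(BJ)/def2-SVP in the gas phase in the series. The other members can be set in pairs. Side by side, the barrier in electronic energy above the reactant at its lowest located minimum at ωB97M-V/def2-TZVP//B3LYP-D3(BJ)/def2-SVP in the gas phase for the 3-fluorophenyl member, 41.5 kcal/mol, and that for the 4-pyridyl member, 41.2 kcal/mol, are about the same. Computed for a second pair, the barrier in electronic energy above the reactant at its lowest located minimum at ωB97M-V/def2-TZVP//B3LYP-D3(BJ)/def2-SVP in the gas phase for the dimethoxymethyl member, 41.9 kcal/mol, and that for the 3-pyridyl member, 41.5 kcal/mol, are about the same. In a third pair, the barrier in electronic energy above the reactant at its lowest located minimum at ωB97M-V/def2-TZVP//B3LYP-D3(BJ)/def2-SVP in the gas phase for the acetoxymethyl member, 41.4 kcal/mol, and that for the hydrogen member, 41.9 kcal/mol, are about the same. For the one group still open, the calculation has a barrier of 42.9 kcal/mol in electronic energy above the reactant at its lowest located minimum at ωB97M-V/def2-TZVP//B3LYP-D3(BJ)/def2-SVP in the gas phase for the phenoxy member.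

Does the balance between reactant and product shift from group to group as well? The drawn product holds a carbon-oxygen double bond where the reactant holds a carbon-sulfur double bond, and its ring is linked through sulfur where the reactant's ring is linked through oxygen. Four groups serve as samples here. The calculation gives a reaction energy for the cyano member of -14.6 kcal/mol in electronic energy between the reactant and the product, each at its lowest located minimum at ωB97M-V/def2-TZVP//B3LYP-D3(BJ)/def2-SVP in the gas phase. Beside it stands a reaction energy for the hydrogen member of -14.7 kcal/mol in electronic energy between the reactant and the product, each at its lowest located minimum at ωB97M-V/def2-TZVP//B3LYP-D3(BJ)/def2-SVP in the gas phase. Of the two groups joined through oxygen, one has a reaction energy for the phenoxy member of -15.4 kcal/mol in electronic energy between the reactant and the product, each at its lowest located minimum at ωB97M-V/def2-TZVP//B3LYP-D3(BJ)/def2-SVP in the gas phase. The other has a reaction energy for the methoxy member of -15.8 kcal/mol in electronic energy between the reactant and the product, each at its lowest located minimum at ωB97M-V/def2-TZVP//B3LYP-D3(BJ)/def2-SVP in the gas phase.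

What about the geometry at the saddle point? The two distances to read run from C8 to S1 and from C8 to O5. The optimised structures have 2.27 Å for C8-S1 and 1.83 Å for C8-O5 at the transition state of the cyano member; 2.32 Å for C8-S1 and 1.88 Å for C8-O5 at the transition state of the hydrogen member; and 2.34 Å for C8-S1 and 1.89 Å for C8-O5 at the transition state of the methoxy member.

Bond orders are Wiberg bond orders in the IAO basis, at B3LYP-D3(BJ)/def2-SVP. How far have C8-S1 and C8-O5 changed at the saddle point? The transition state is central in all nine members. The two forming and breaking bonds have made 53% of their change in bond order on average at the transition state of the hydrogen member. Two members deserve a closer reading, bond by bond. C8-S1 stands at 53% of its change in bond order at the transition state of the cyano member, and C8-O5 stands at 53% of its change in bond order. C8-S1 stands at 50% of its change in bond order at the transition state of the methoxy member, and C8-O5 stands at 57% of its change in bond order. Two of the ring-bearing members can be read the same way. At the transition state of the 3-fluorophenyl member, C8-O5 and C8-S1 are about equally far along, and C8-O5 and C8-S1 are about equally far along at the transition state of the 4-pyridyl member.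

How evenly do the two bonds change, taken as one number for each member? The calculation assigns a synchronicity of 0.99 at the transition state of the cyano member, a synchronicity of 0.95 at the transition state of the hydrogen member and a synchronicity of 0.93 at the transition state of the methoxy member.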